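The question: for the step `C[S-:6].COc1ccc([S:7][S:9]C)cc1>>C[S:6][S:9]C.COc1ccc([S-:7])cc1`, how high is the barrier, and what does that word mean when one saddle point can be quoted as several numbers?

S6-S9 forms and S9-S7 breaks. S6 starts as the negatively charged sulfur of an anion that also bears a methyl group. S9 carries a methyl group of its own, and S7 is bonded to a benzene ring with a methoxy group para to the sulfur. On the right-hand side, S6 and S9 are bonded in a neutral molecule with a methyl group at each end, and the formal negative charge stands on S7. As drawn, from left to right, this step is a thiol-disulfide exchange, in which a thiolate attacks one sulfur of a disulfide and the other sulfur leaves as a thiolate. This calculation treats one thiolate anion and one disulfide in a continuum model of the solvent, with no explicit solvent molecule and with no thiol or added base.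

Two things are open. How high does the saddle point stand above the two separated reactants? And what becomes of that height as the bare electronic energy gives way to the other kinds of energy?

A common ground comes first: barriers are counted from the separated molecules; unless something else is named they are given in electronic energy, in a conductor-like polarizable continuum model of water, at ωB97M-V/def2-TZVP//B3LYP-D3(BJ)/ma-def2-SVP (with p functions on hydrogen); the geometries were optimised in that medium too. On that ground, this step has a barrier in electronic energy above the separated molecules at ωB97M-V/def2-TZVP//B3LYP-D3(BJ)/ma-def2-SVP (with p functions on hydrogen) in a conductor-like polarizable continuum model of water that comes to 5.0 kcal/mol.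

Zero-point energy is the next kind to consider, and with it the step shows a barrier in electronic energy with zero-point energy above the separated molecules at ωB97M-V/def2-TZVP//B3LYP-D3(BJ)/ma-def2-SVP (with p functions on hydrogen) in a conductor-like polarizable continuum model of water that comes to 5.3 kcal/mol. Enthalpy comes after that, with a barrier in enthalpy above the separated molecules at ωB97M-V/def2-TZVP//B3LYP-D3(BJ)/ma-def2-SVP (with p functions on hydrogen) in a conductor-like polarizable continuum model of water that comes to 5.5 kcal/mol. Expressed as a shift, going from electronic energy to enthalpy at B3LYP-D3(BJ)/ma-def2-SVP (with p functions on hydrogen) in a conductor-like polarizable continuum model of water moves the barrier, counted from the separated molecules, by 0.5 kcal/mol, which counts as about the same.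

Free energy brings two further choices: the treatment of the low modes and the standard state. Taking the harmonic treatment first, the calculation finds a barrier in free energy (harmonic, 1 atm) above the separated molecules at ωB97M-V/def2-TZVP//B3LYP-D3(BJ)/ma-def2-SVP (with p functions on hydrogen) in a conductor-like polarizable continuum model of water that comes to 14.6 kcal/mol. Expressed as a shift, going from electronic energy to free energy (harmonic, 1 atm) at B3LYP-D3(BJ)/ma-def2-SVP (with p functions on hydrogen) in a conductor-like polarizable continuum model of water raises the barrier, counted from the separated molecules, by 9.6 kcal/mol. Treating the low modes after Grimme gives a barrier in free energy (low modes after Grimme, 1 atm) above the separated molecules at ωB97M-V/def2-TZVP//B3LYP-D3(BJ)/ma-def2-SVP (with p functions on hydrogen) in a conductor-like polarizable continuum model of water that comes to 15.8 kcal/mol.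

The standard state is the reference concentration or pressure assigned to each dissolved species when its free energy is stated. With the reference changed, the harmonic treatment comes out at a barrier in free energy (harmonic, 1 M) above the separated molecules at ωB97M-V/def2-TZVP//B3LYP-D3(BJ)/ma-def2-SVP (with p functions on hydrogen) in a conductor-like polarizable continuum model of water that comes to 12.7 kcal/mol. The same change, applied to the treatment after Grimme, yields a barrier in free energy (low modes after Grimme, 1 M) above the separated molecules at ωB97M-V/def2-TZVP//B3LYP-D3(BJ)/ma-def2-SVP (with p functions on hydrogen) in a conductor-like polarizable continuum model of water that comes to 13.9 kcal/mol.

What remains is the relation between the two ends of the path. The step has a reaction energy of -8.1 kcal/mol in electronic energy between the minima at the two ends of the path at B3LYP-D3(BJ)/ma-def2-SVP (with p functions on hydrogen) in a conductor-like polarizable continuum model of water. The path shows a reaction energy of -9.6 kcal/mol in electronic energy between the minima at the two ends of the path at ωB97M-V/def2-TZVP//B3LYP-D3(BJ)/ma-def2-SVP (with p functions on hydrogen) in a conductor-like polarizable continuum model of water.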